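Student: How high is the barrier when a bromide ion swaps places with the bromine of bromoacetonitrile, and what does the saddle point look like?

Tutor: Let us begin where somebody begins who has only the drawings, `[Br-:4].N#C[CH2:7][Br:9]>>N#C[CH2:7][Br:4].[Br-:9]`. The forecaster thought at once of a bimolecular substitution in which both sides of the arrow would be the same pair of species with the labels exchanged. It reasoned that the incoming bromide would approach from the back, along the line of the bond that has to go. The forecaster argued that the cyano group next to the attacked carbon would spread out the building negative charge, and that this should bring the barrier below that of an exchange at a plain alkyl bromide. It reasoned further that the group would make the carbon attractive to the nucleophile and would leave the approach open. Against this help the forecaster thought that the well solvated bromide should keep the barrier up, and that joining two particles into one would cost something in free energy. On the geometry, the forecaster concluded that the two sides could not be told apart, so that both partial bonds should have one and the same length. Each was expected to be stretched beyond a normal single bond between carbon and bromine, with the cyano group expected to add a further stretch. A structure midway between the two ends would then be a central transition state.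

Now to the calculation, and names come before anything else: partner A is `[Br-]`, which bears Br4, and partner B is `N#CCBr`, which bears C7 and Br9. Br4-C7 forms and C7-Br9 breaks, and the path runs in one stage. We take the geometry of the saddle point one bond at a time. For the new bond the optimised structure has a Br4-C7 distance of 2.53 Å at the transition state. The forecast of 2.48 Å for Br4-C7 was 0.05 Å too short, which counts as a hit. The bond to the departing bromine starts with a C7-Br9 distance of 1.98 Å at the reactant end of the path, and the saddle point shows a C7-Br9 distance of 2.53 Å at the transition state. On this second length, the forecast of 2.48 Å for C7-Br9 was 0.05 Å too short, which counts as a hit.

How far along is the exchange at that point? A word on terms is needed here: by bond order is meant the Wiberg bond order in the IAO basis, by charge the IAO charge, at B3LYP-D3(BJ)/ma-def2-SVP (with p functions on hydrogen). Counted that way, the two forming and breaking bonds have made 50% of their change in bond order on average at the transition state. As to where the saddle point sits, the blind forecast that the transition state would be central holds: the transition state is central.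

That leaves your question about the height. The convention is this: energies are given in free energy (low modes after Grimme, 1 atm) at M06-2X/def2-TZVP//B3LYP-D3(BJ)/ma-def2-SVP (with p functions on hydrogen) in a conductor-like polarizable continuum model of acetonitrile, unless something else is named, and a barrier is counted from the separated molecules; the geometries were optimised in that medium too. Splitting the electronic part into contributions, the 0.0 kcal/mol of electronic energy to distort partner A, the 26.2 kcal/mol of electronic energy to distort partner B and the electronic interaction energy of -14.1 kcal/mol between them add up to the barrier of 12.1 kcal/mol in electronic energy above the separated molecules at B3LYP-D3(BJ)/ma-def2-SVP (with p functions on hydrogen) in a conductor-like polarizable continuum model of acetonitrile. For the free energy the calculation arrives at a barrier of 24.4 kcal/mol in free energy (low modes after Grimme, 1 atm) above the separated molecules at M06-2X/def2-TZVP//B3LYP-D3(BJ)/ma-def2-SVP (with p functions on hydrogen) in a conductor-like polarizable continuum model of acetonitrile. Set against that number, the blind forecast of 17.0 kcal/mol for the barrier in free energy (low modes after Grimme, 1 atm) above the separated molecules at M06-2X/def2-TZVP//B3LYP-D3(BJ)/ma-def2-SVP (with p functions on hydrogen) in a conductor-like polarizable continuum model of acetonitrile was 7.4 kcal/mol too low.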